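In `O=[S@:8](C1CCCC1)[O:3][CH2:7][C:5]#[CH:2]>>O=[S@@:8](C1CCCC1)([CH:2]=[C:5]=[CH2:7])=[O:3]`, C2-S8 forms and C7-O3 breaks. As drawn, from left to right, this step is a [2,3] rearrangement of a propargyl sulfinate to an allenyl sulfone. The reactant, `[CH:2]#[C:5][CH2:7][O:3][S@:8](=O)C1CCCC1`, has S8 bonded to a cyclopentyl group, to a doubly bonded oxygen atom and to the singly bonded O3, three neighbours in all. O3 links S8 to the methylene carbon C7; C7 is joined to C5, and C5 is triply bonded to the terminal carbon C2, which bears one hydrogen. The product, `[CH2:7]=[C:5]=[CH:2][S:8](=O)(=[O:3])C1CCCC1`, has four neighbours on S8: the cyclopentyl group, two doubly bonded oxygen atoms and C2. The new bond C2-S8 ties sulfur directly to the carbon chain, whereas in the reactant the link from sulfur to that chain runs through O3. With C7-O3 lost, O3 is bonded to S8 alone, and O3-S8 rises to a double bond. C5-C7 rises to a double bond. C2-C5, a triple bond in the reactant, is a double bond in the product. C5, which bears no hydrogen, is the middle carbon of the allene; C2 is its end bearing sulfur and one hydrogen, and C7 is its methylene end. The geometries come from B3LYP-D3(BJ)/def2-SVP and stay the same at both levels; all energies are electronic energies in the gas phase; by reaction energy is meant the difference between the reactant and the product, each at its lowest located minimum. For this step the calculation gives a reaction energy of -1.5 kcal/mol at B3LYP-D3(BJ)/def2-SVP and of -16.8 kcal/mol at B3LYP-D3(BJ)/def2-TZVP, a shift of -15.3 kcal/mol. For this class (78 counted steps), the shift has its median at -14.3 kcal/mol; -15.3 kcal/mol to -13.1 kcal/mol holds eight of ten; this step, one of those counted, lies at the lower end of that span. As to a further step of the class, take 14.3 kcal/mol off the value at B3LYP-D3(BJ)/def2-SVP, and the result estimates its reaction energy at B3LYP-D3(BJ)/def2-TZVP, allowing 1.2 kcal/mol, as far as that span reaches from the median; that margin is on the change of level alone. On this step: -1.5 kcal/mol less 14.3 kcal/mol gives -15.8 kcal/mol; the calculation at B3LYP-D3(BJ)/def2-TZVP has -16.8 kcal/mol, a gap of 1.0 kcal/mol, inside the margin.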